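Student: How far along its path does the saddle point of this step lie, and does the step go with the others of its class?

Tutor: Begin at the reactant end of the path, where the two molecules are as drawn and no bond has started to change. The reaction as drawn is `COC(=O)[C:2]#[N+:8][N-:9]C.COC(=O)[C:5]#[N:1]>>COC(=O)[c:2]1[n:8][n:9](C)[c:5](C(=O)OC)[n:1]1`. The step drawn here, read from left to right, is a 1,3-dipolar cycloaddition of a nitrile imine to a nitrile.

Take the left-hand molecule atom by atom. Its reacting chain has three atoms: C2, N8 and N9. C2 is joined to N8 by a triple bond, and N8 is joined to N9 by a single bond. N8 carries the formal positive charge and N9 the formal negative charge. C2 bears a methyl ester group, attached through its carbonyl carbon, and N9 bears a methyl group. N8 bears no substituent: its two neighbours are C2 and N9.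

The nitrile offers two reacting atoms, C5 and N1, joined by a triple bond. C5 bears a methyl ester group of the same kind, again attached through its carbonyl carbon. N1 is the open end of the nitrile, with no substituent. Neither atom carries a formal charge. Both reacting carbons thus carry an ester group, and one of the three reacting nitrogens, N9, carries a methyl group.

Now the changes between the two ends. Two bonds form and none breaks. C2-N1 forms, joining the ester-bearing carbon of the chain to the nitrogen of the nitrile. N9-C5 forms too, joining the methyl-bearing nitrogen of the chain to the ester-bearing carbon of the nitrile. C2-N8 and N1-C5 are triple bonds in the reactants; in the product each is a double bond of the ring when it is drawn with localised bonds.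

The new bonds link the two ends of the chain to the two ends of the nitrile, so a five-membered ring closes, running C2, N8, N9, C5, N1 and back to C2. The product as drawn has no formal charges. Both ester groups stay on their carbons, C2 and C5, and the methyl group stays on N9, so three of the five ring atoms carry a substituent. N8 and N1 stand in the ring with none.

At B3LYP-D3(BJ)/def2-SVP in the gas phase: electronic energies, counted from the complex of the two partners; a bond's progress is the share made of its change in Wiberg bond order between the path's two ends. The step has a barrier of 11.9 kcal/mol and a reaction energy of -80.2 kcal/mol. The saddle point in numbers: C2-N1 2.11 Å (bond order 0.28) and N9-C5 2.30 Å (bond order 0.18). On the mean the two forming bonds have come 18% of their way at the saddle point; the 51 steps of its class computed alike show a median of 17%, eight of ten between 15% and 18%: this step lies at the upper edge of that span, within a point of its end. Up to a reaction energy of -78.8 kcal/mol, their median, these steps make up the more downhill half, with saddle points at a median of 16%; the other half at 17%: within a point of each other: in this class the two halves do not part; this step is of the more downhill half. Taken class by class, 159 classes computed alike: the classes' saddle points lie at a median of 26% in the third with the most downhill median reaction energies (-108.0 kcal/mol to -34.6 kcal/mol), 39% in the middle third, 51% in the third at the uphill end (-9.5 kcal/mol to +38.3 kcal/mol); this step's class, at -78.8 kcal/mol, belongs to the first third; for related steps textbooks know this direction, the more downhill the earlier the saddle point, as the Hammond postulate. On a next step of this step's class allow for 2 points to either side of the class's median: eight of ten or more of its steps lie within that.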